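How high is the barrier of this step, and what does its transition state look like?

A forecaster working blind is a good place to begin. It could see the structures, the bonds that change, the level and the medium. Hidden from it was every number of the calculation. You can stand in the same spot, so let us look at the step as drawn: `C[Si](C)(C)[C:5]1=[C:3](C#N)[C@H:7]2O[C@@H:8]1[CH:1]=[CH:2]2>>C[Si](C)(C)[C:5]#[C:3]C#N.o1[cH:7][cH:2][cH:1][cH:8]1`. As drawn, from left to right, this step is a retro-Diels-Alder loss of an alkyne from a 7-oxanorbornadiene to a furan.

Read the drawing slowly with me. The ring oxygen bridges C7 and C8. C7 carries C3, which bears the cyano group, and C8 carries C5, which bears the trimethylsilyl group. C3 and C5 share a double bond. A second double bond joins C1 and C2, with C1 attached to C8 and C2 attached to C7. To reach the products, C7-C3 and C8-C5 break. The carbons C3 and C5 leave in the alkyne, where C5-C3 has become a triple bond, and the oxygen stays with C7, C2, C1 and C8 in the five-membered furan ring.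

Now think as the forecaster did. It reasoned that the gain of the furan ring would ease the climb, and it argued that breaking two sigma bonds would still have to be paid for. The forecaster concluded with one definite figure for the barrier. For the two lengths, the forecaster expected the cyano group to take up developing radical or polar character at C3, so C7-C3 should stretch the more. The trimethylsilyl group was thought to be less able to help at C5, and the forecaster expected C8-C5 to stay the shorter of the two. The forecaster expected the step to run clearly downhill, and it reasoned that such a step should reach an early transition state, with both bonds stretched only in part.

Let us turn to the calculation and begin with the path itself. The path runs in one stage, through a saddle point with a single imaginary frequency of 458i cm-1.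

The energy comes next. Energies are given in electronic energy at ωB97M-V/def2-TZVP//B3LYP-D3(BJ)/def2-SVP in the gas phase and a barrier is counted from the minimum at the reactant end of the path, unless something else is named. For this step the calculation gives a barrier of 32.9 kcal/mol at ωB97M-V/def2-TZVP//B3LYP-D3(BJ)/def2-SVP in the gas phase, in electronic energy, above the minimum at the reactant end of the path. The blind forecast of 26.0 kcal/mol for the barrier in electronic energy above the minimum at the reactant end of the path at ωB97M-V/def2-TZVP//B3LYP-D3(BJ)/def2-SVP in the gas phase proved 6.9 kcal/mol too low.

Now take the two breaking bonds one at a time. The optimised reactant has C7-C3 measuring 1.57 Å at the reactant end of the path. The saddle point has C7-C3 measuring 2.18 Å at the transition state. The forecast of 2.25 Å for C7-C3 proved 0.07 Å too long, which counts as a hit.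

The second bond goes the same way through the two structures. Its starting point is C8-C5 measuring 1.57 Å at the reactant end of the path. The saddle point then has C8-C5 measuring 2.05 Å at the transition state. The forecast of 2.15 Å for C8-C5 proved 0.10 Å too long, which counts as a hit. Set side by side, C7-C3 at the transition state, 2.18 Å, is longer than C8-C5, 2.05 Å.

Lengths are one view of the saddle point, and bond orders are another. The bond orders are of Wiberg's kind, in the IAO basis and the charges are IAO charges, at B3LYP-D3(BJ)/def2-SVP. The two breaking bonds appear as C7-C3 with a bond order of 0.36 at the transition state and C8-C5 with a bond order of 0.46. The bond between the two alkyne carbons appears as C5-C3 with a bond order of 2.20. Around the future furan ring the calculation has C7-C2 with a bond order of 1.29, C1-C8 with a bond order of 1.26 and C2-C1 with a bond order of 1.57.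

What does the motion across the saddle point look like? C7-C3 makes up 49% of the stretching of the two breaking bonds in the imaginary mode, and C8-C5 makes up 51% of the stretching of the two breaking bonds in the imaginary mode. The calculation also assigns a synchronicity of 0.92 at the transition state.

That leaves your question about the look of the transition state. C7-C3 has made 61% of its change in bond order at the transition state, and C8-C5 has made 51% of its change in bond order. The two breaking bonds have made 56% of their change in bond order on average. The blind forecast that the transition state would be early does not hold: the transition state is central.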